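Which bonds change in the reaction `C[CH:5]=[C:1]=O.C[Si](C)(C)OC[CH:4]=[O:6]>>C[Si](C)(C)OC[C@@H:4]1[C@@H:5](C)[C:1](=O)[O:6]1`, and how high is its barrier?

Two bonds form, C5-C4 and C1-O6. C5-C1 drops to a single bond, and C4-O6 drops to a single bond; neither of these two breaks. The step drawn here, read from left to right, is a [2+2] cycloaddition of a ketene with a carbonyl compound to a beta-lactone.

The ketene is `C[CH:5]=[C:1]=O`. Its cumulated double bonds run from C5 through C1 to an oxygen atom that carries no label. C1 is the central carbon, with one double bond to C5, one double bond to that oxygen, and no further substituent. C5 is the terminal carbon and bears a methyl group and one hydrogen. The carbonyl compound is `C[Si](C)(C)OC[CH:4]=[O:6]`, an aldehyde. C4 is its carbonyl carbon, double-bonded to O6, and it bears one hydrogen and a methylene group. That methylene group is bonded to an ether oxygen, and this oxygen is bonded to the silicon of a trimethylsilyl group, so the aldehyde is also a silyl ether. The methyl group and the silyl ether chain stand outside the bonds that change. Each molecule brings two reacting atoms: C5 and C1 from the ketene, C4 and O6 from the aldehyde.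

The product is `C[Si](C)(C)OC[C@@H:4]1[C@@H:5](C)[C:1](=O)[O:6]1`. New in it is a four-membered ring of C1, C5, C4 and O6. C1 keeps its double bond to the unlabelled oxygen and now bears O6 through a single bond, which makes the ring a cyclic ester. C5 now bears the methyl group and its hydrogen as ring substituents, C4 its hydrogen and the silyl ether chain, and the product is drawn with a defined configuration at both carbons.

On geometries from B3LYP-D3(BJ)/def2-SVP throughout: electronic energies in the gas phase, with barriers from the separated molecules. 16.1 kcal/mol at B3LYP-D3(BJ)/def2-SVP, 19.9 kcal/mol at ωB97M-V/def2-TZVP: this step's barrier moves by +3.8 kcal/mol between the two. The 357 steps of its class computed alike show +4.8 kcal/mol in the median for that change, eight of ten between +3.5 kcal/mol and +6.6 kcal/mol: this step lies inside that span. Add the class's median to a barrier at B3LYP-D3(BJ)/def2-SVP: in eight of ten or more of these steps the sum lay within 1.8 kcal/mol of the barrier at ωB97M-V/def2-TZVP; on a next step of the class allow for as much. On this step itself 16.1 kcal/mol with the median added gives 20.9 kcal/mol, 1.0 kcal/mol from the 19.9 kcal/mol at ωB97M-V/def2-TZVP: within that allowance.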